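The question: for the step `FC(F)(F)c1cccc(-[c:10]2[n:11][n:4][cH:6][n:5][n:8]2)c1.[CH:9]#[CH:3]>>FC(F)(F)c1cccc([C@@:10]23[N:11]=[N:4][C@@H:6]([N:5]=[N:8]2)[CH:3]=[CH:9]3)c1`, how high is the barrier and what is the reaction energy at each level of theory, on the structures optimised at B3LYP-D3(BJ)/def2-SVP?

Two new bonds have to be made, C10-C9 and C6-C3. C10 is the ring carbon that carries the aryl group with its trifluoromethyl substituent, and C6 is the ring carbon that carries hydrogen. The six-membered ring runs C10, N11, N4, C6, N5, N8, which puts C10 and C6 opposite each other. C9 and C3 are the two carbons of the alkyne. In the same step, C9-C3 drops from a triple to a double bond. C10-N8, C10-N11, N5-C6 and N4-C6 each drop to a single bond, while N8-N5 and N11-N4 each rise to a double bond. C10 and C6 end up as bridgeheads, joined by three bridges of two atoms each. As drawn, from left to right, this step is a Diels-Alder reaction of an azine with an alkyne.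

The saddle point and the minima on both sides were optimised at B3LYP-D3(BJ)/def2-SVP, and every other level here is a single point on those structures. How high is the barrier at the level of the geometry? What does each other level give for this saddle point, and for the reaction energy? By how much does each one differ from the geometry's own level?

The setting, unless another is named: electronic energy, B3LYP-D3(BJ)/def2-SVP, the gas phase, with a barrier measured from the separated molecules.

The starting value for this saddle point is a barrier that comes to 14.1 kcal/mol above the separated molecules, in electronic energy at B3LYP-D3(BJ)/def2-SVP in the gas phase. The first single point yields a barrier that comes to 19.4 kcal/mol above the separated molecules, in electronic energy at B3LYP/6-31G(d)//B3LYP-D3(BJ)/def2-SVP in the gas phase. A second functional on that same basis set brings a barrier that comes to 14.1 kcal/mol above the separated molecules, in electronic energy at M06-2X/6-31G(d)//B3LYP-D3(BJ)/def2-SVP in the gas phase. That functional on the next basis set has a barrier that comes to 15.7 kcal/mol above the separated molecules, in electronic energy at M06-2X/6-311+G(d,p)//B3LYP-D3(BJ)/def2-SVP in the gas phase. Back on the basis set of the geometry, another functional gives a barrier that comes to 10.4 kcal/mol above the separated molecules, in electronic energy at PBE0-D3(BJ)/def2-SVP//B3LYP-D3(BJ)/def2-SVP in the gas phase. The final single point carries a barrier that comes to 17.2 kcal/mol above the separated molecules, in electronic energy at ωB97M-V/def2-TZVP//B3LYP-D3(BJ)/def2-SVP in the gas phase.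

Now the reaction energies, in the same order of levels. The step starts from a reaction energy of -37.5 kcal/mol between the separate, relaxed molecules of the two sides, in electronic energy at B3LYP-D3(BJ)/def2-SVP in the gas phase. The first single point on the minima has a reaction energy of -34.1 kcal/mol between the separate, relaxed molecules of the two sides, in electronic energy at B3LYP/6-31G(d)//B3LYP-D3(BJ)/def2-SVP in the gas phase. The next level yields a reaction energy of -41.4 kcal/mol between the separate, relaxed molecules of the two sides, in electronic energy at M06-2X/6-31G(d)//B3LYP-D3(BJ)/def2-SVP in the gas phase. Its partner on the next basis set brings a reaction energy of -37.5 kcal/mol between the separate, relaxed molecules of the two sides, in electronic energy at M06-2X/6-311+G(d,p)//B3LYP-D3(BJ)/def2-SVP in the gas phase. Then comes a reaction energy of -46.9 kcal/mol between the separate, relaxed molecules of the two sides, in electronic energy at PBE0-D3(BJ)/def2-SVP//B3LYP-D3(BJ)/def2-SVP in the gas phase. The final entry is a reaction energy of -38.4 kcal/mol between the separate, relaxed molecules of the two sides, in electronic energy at ωB97M-V/def2-TZVP//B3LYP-D3(BJ)/def2-SVP in the gas phase.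

What remains is the shift of each barrier against the geometry's own level. For the first single point, in electronic energy in the gas phase, the change from B3LYP-D3(BJ)/def2-SVP to B3LYP/6-31G(d)//B3LYP-D3(BJ)/def2-SVP raises the barrier, counted from the separated molecules, by 5.3 kcal/mol. For the second, in electronic energy in the gas phase, the change from B3LYP-D3(BJ)/def2-SVP to M06-2X/6-31G(d)//B3LYP-D3(BJ)/def2-SVP moves the barrier, counted from the separated molecules, by 0.0 kcal/mol: the two values count as about the same. For the third, in electronic energy in the gas phase, the change from B3LYP-D3(BJ)/def2-SVP to M06-2X/6-311+G(d,p)//B3LYP-D3(BJ)/def2-SVP raises the barrier, counted from the separated molecules, by 1.6 kcal/mol. For the fourth, in electronic energy in the gas phase, the change from B3LYP-D3(BJ)/def2-SVP to PBE0-D3(BJ)/def2-SVP//B3LYP-D3(BJ)/def2-SVP lowers the barrier, counted from the separated molecules, by 3.7 kcal/mol. For the fifth, in electronic energy in the gas phase, the change from B3LYP-D3(BJ)/def2-SVP to ωB97M-V/def2-TZVP//B3LYP-D3(BJ)/def2-SVP raises the barrier, counted from the separated molecules, by 3.1 kcal/mol.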